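`[CH2:1]=[CH2:8].COc1ccc([C:9](=[O:4])[O:7][OH:10])cc1>>[CH2:1]1[CH2:8][O:10]1.COc1ccc([C:9]([OH:4])=[O:7])cc1`

`[CH2:1]=[CH2:8].N#Cc1ccc([C:9](=[O:4])[O:7][OH:10])cc1>>[CH2:1]1[CH2:8][O:10]1.N#Cc1ccc([C:9]([OH:4])=[O:7])cc1`

The two reactions drawn here belong to one class: read from left to right, each is an epoxidation of an alkene by a peracid (the Prilezhaev reaction).

The single change between the two drawings is the aryl group on C9: a benzene ring with a methoxy group in the 4-methoxyphenyl member, and one with a cyano group in the 4-cyanophenyl member. In each member, the methoxy or cyano group stands on the ring carbon opposite the one joined to C9. C9 is the carbonyl carbon of the peracid, with O4 as its carbonyl oxygen and O7 as the oxygen that starts the peroxide link. O7 is joined to O10, and O10 carries H10. The other partner in each member is ethene, with C1 and C8 as its carbons. The same bonds change in both members. C1-O10 and C8-O10 form, and C1-C8 drops to a single bond. O10-O7 breaks, O10-H10 breaks, and H10-O4 forms. C9-O4 drops to a single bond and O7-C9 rises to a double bond. C9 keeps its three neighbours, and the aryl ring stays on it. The methoxy or cyano group stands on no reacting atom and on no neighbour of one. The products are oxirane, whose ring holds C1, C8 and O10, and a benzoic acid that keeps the ring of its member, with the former H10 on O4 and O7 as the carbonyl oxygen.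

No lower barrier is named where the two lie within 1.0 kcal/mol; a barrier means, for both members, the height above the separated molecules; all barriers here come from one level, B3LYP-D3(BJ)/def2-SVP, in the gas phase; no structure is optimised anew for the other kind of energy: geometries and harmonic frequencies are those of B3LYP-D3(BJ)/def2-SVP; a free energy here means 298.15 K and an ideal gas at 1 atm for every molecule; from two separated molecules a barrier in free energy also counts the free motion that is lost when the two move as one at the saddle point, which the electronic energy leaves out.

In electronic energy the barrier is 16.0 kcal/mol for the 4-methoxyphenyl member and 13.6 kcal/mol for the 4-cyanophenyl member: the two lie 2.4 kcal/mol apart, and the 4-cyanophenyl member has the lower barrier.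

For the 4-methoxyphenyl member the barrier in free energy is 25.9 kcal/mol, for the 4-cyanophenyl member it is 23.6 kcal/mol: the 4-cyanophenyl member has the lower one, by 2.3 kcal/mol.

The 4-methoxyphenyl member's barrier moves by +9.9 kcal/mol from electronic energy to free energy, the 4-cyanophenyl member's by +10.0 kcal/mol; taken as the 4-cyanophenyl member's barrier less the 4-methoxyphenyl member's, the gap is -2.4 kcal/mol in electronic energy and -2.3 kcal/mol in free energy, a move of 0.1 kcal/mol.

Taking the counted pairs of the class together, 551 pairs of 404 reactions, a barrier's move has a median size of 10.9 kcal/mol, a gap's move one of 0.3 kcal/mol, and eight of ten gaps move by no more than 0.8 kcal/mol; the order that is called in electronic energy, in 390 pairs, stands in free energy in 361, is turned round in none and is too close to call in 29; this pair is one of those counted.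

Where a further pair of the class comes in, carry the gap over from electronic energy to free energy unchanged and allow 0.8 kcal/mol, which covers eight cases of ten; a barrier by itself moves by 10.9 kcal/mol in the median, at least twice as far as a gap (0.3 kcal/mol); what is counted is how the change of the kind of energy carries through a pair, not the error of the harmonic treatment.

With 0.1 kcal/mol, the move of this pair's gap lies within the 0.8 kcal/mol that eight of ten keep; the pair's order holds: the 4-cyanophenyl member has the lower barrier in electronic energy and in free energy.

How often such an estimate holds was counted on some computed cases of the class; for further cases it may hold less often.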